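`Cl/[CH:7]=[CH:3]\[CH:6]=[CH:2]/[CH:5]=[CH2:8]>>Cl[C@@H:7]1[CH2:8][CH:5]=[CH:2][CH:6]=[CH:3]1`

`C[Si](C)(C)/[CH:7]=[CH:3]\[CH:6]=[CH:2]/[CH:5]=[CH2:8]>>C[Si](C)(C)[C@@H:7]1[CH2:8][CH:5]=[CH:2][CH:6]=[CH:3]1`

The pair shown is made of two reactions of a single class: each time, from left to right as drawn, a 6 pi electrocyclic ring closure.

Same in both: the left-hand side is an open chain of six carbons in the order C8, C5, C2, C6, C3, C7, with double and single bonds alternating along it. The right-hand side is a six-membered carbon ring bearing the group. New on the right: C8-C7, a single bond joining the two chain ends, and this is the bond that closes the ring. C5-C2 rises to a double bond, and C6-C3 rises to a double bond. Gone from the left: the double bonds C8-C5, C2-C6 and C3-C7, each of which drops to a single bond. No link between carbons is cut anywhere. The one thing changed from one member to the other is the group on C7: a chlorine atom in the chloro member, a trimethylsilyl group bound through its silicon in the trimethylsilyl member. The group stands directly on an atom whose bonds change, in both reactions and on both sides. On the left-hand side C7 is a chain end, doubly bonded to C3 and carrying the group. On the right-hand side C7 is a ring carbon, singly bonded to C3 and C8 and still carrying the group.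

In the solvent model no structure is relaxed again: reactants and products stand as optimised in the gas phase; only the medium changes; the reaction energies stay electronic and at B3LYP-D3(BJ)/def2-SVP; which member has the lower, that is the more negative, reaction energy is said only for differences above 1.0 kcal/mol; right-hand side less left-hand side, taken between the reactant and the product, each at its lowest located minimum: that is either member's reaction energy. For the reaction energy in the gas phase the calculation returns -17.2 kcal/mol for the chloro member and -16.8 kcal/mol for the trimethylsilyl member: a difference of 0.4 kcal/mol, too close to call. The chloro member's reaction energy in a conductor-like polarizable continuum model of toluene amounts to -17.7 kcal/mol, the trimethylsilyl member's to -16.3 kcal/mol: a difference of 1.4 kcal/mol, and the chloro member lies lower. The difference, the trimethylsilyl member's reaction energy less the chloro member's, is itself a reaction energy: that of a formal exchange, the trimethylsilyl member's reaction run forwards and the chloro member's run backwards. As the medium changes, the chloro member's reaction energy shifts by -0.5 kcal/mol, the trimethylsilyl member's by +0.5 kcal/mol; the difference was +0.4 kcal/mol and becomes +1.4 kcal/mol: a change of 1.0 kcal/mol. The count for this class covers 108 pairs built from 88 reactions: one reaction energy shifts by 0.2 kcal/mol and a pair's difference by 0.1 kcal/mol (median sizes); in eight pairs out of ten the difference changes by 0.3 kcal/mol at most; of 81 pairs with a lower member in the gas phase, that member is still the lower in the conductor-like model of toluene in 77, the other one in none, and the call is too close in 4; this pair is one of the pairs counted for the class. If a pair is a new one of this class, the difference in the gas phase serves as the estimate in the conductor-like model of toluene, to within 0.3 kcal/mol eight times out of ten; of the 81 ranked pairs the ranking survives in 77; one reaction energy alone shifts by 0.2 kcal/mol in the median, at least double the 0.1 kcal/mol of a difference; what is measured is the change of medium, not the error of the continuum model. In this pair the difference changes by 1.0 kcal/mol, outside the rule's 0.3 kcal/mol; the call is too close in the gas phase; in the conductor-like model of toluene the lower reaction energy belongs to the chloro member.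

How often such an estimate holds was counted on some computed cases of the class; for further cases it may hold less often.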